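`C=[C:6]([NH:9]C)[CH2:3]O`

N9-H3 has to form and C3-H3 has to break in this reaction: `C=[C:6]([NH:9]C)[CH2:3]O>>C=[C:6]([NH2+:9]C)[CH-:3]O`. This step is classed by the bonds that change in it: a hydrogen-nitrogen bond forms and a carbon-hydrogen bond breaks; the other members are steps that start from one molecule, taken from two public data sets and computed anew, that share this pattern. Of a structure only the changing bonds, and which of them have an atom in common, decide on membership; 9 non-hydrogen atoms is the largest member's size.

The reactant holds four carbons, one nitrogen and one oxygen, has no ring and carries no formal charge. At its centre stands C6, joined by a double bond to a terminal methylene group and by single bonds to N9 and C3. N9 is an amine nitrogen that bears a methyl group and one hydrogen. C3 bears a hydroxyl group and two hydrogens, and H3 is one of those two. The drawing has H3 on C3 at the start and on N9 at the end, and these two atoms are linked through C6. At the saddle point the reacting atoms C3, C6, N9 and H3 form a ring of four atoms. In the same step C3-H3 breaks and N9-H3 forms. In the product N9 bears two hydrogens, the methyl group and a formal positive charge, while C3 bears one hydrogen, the hydroxyl group and a formal negative charge. The product is neutral overall, with its two charges on atoms that are both bonded to C6.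

B3LYP-D3(BJ)/def2-SVP, gas phase, for energies, geometries and harmonic frequencies alike; in this class one molecule passes through the saddle point, and both barriers count from the minimum at the reactant end of the path. Zero-point energy is what a molecule's vibrations keep at absolute zero; a barrier takes in its change from starting point to saddle point. -4.0 kcal/mol: that is the correction of this step, whose barrier is 80.5 kcal/mol in electronic energy and 76.5 kcal/mol with zero-point energy. Among 197 steps of this class the correction runs from -4.3 kcal/mol to -3.2 kcal/mol in four cases of five, with -3.7 kcal/mol as its median; the step told here lies inside that range. An estimate for a further step of the class: its electronic barrier with 3.7 kcal/mol taken off, give or take 0.6 kcal/mol; at least four counted steps in five bear that out. Applied here the rule yields 76.8 kcal/mol, the calculation 76.5 kcal/mol; that leaves 0.3 kcal/mol, which is inside the margin.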